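Groups at the reacting atoms, read off `CCC=[C:8]=[O:2].O=[C:3]=[CH:5]Br>>CC/C=[C:8]1\[O:2][C:3](=O)[C@H:5]1Br`: bromine sits directly on C5, and the carbon next to C8 carries an ethyl group. The step drawn here, read from left to right, is a [2+2] cycloaddition of two ketenes to a 4-alkylidene beta-lactone (the diketene type). On the left stand two separate molecules. `CCC=[C:8]=[O:2]` is ethylketene, with C8 as its central ketene carbon and O2 as its oxygen. `O=[C:3]=[CH:5]Br` is bromoketene, with C3 as its central ketene carbon and C5 as its end carbon. On the right stands one molecule, `CC/C=[C:8]1\[O:2][C:3](=O)[C@H:5]1Br`, with a four-membered ring that holds one oxygen. C5-C8 forms between the bromine-bearing carbon of bromoketene and the central carbon of ethylketene. C3-O2 forms between the central carbon of bromoketene and the oxygen of ethylketene. C5-C3 drops to a single bond, and C8-O2 drops to a single bond. In the product C5 is a stereocentre with its configuration drawn, and the ethyl group stands on the same side of the double bond outside the ring as O2. Throughout this class two molecules become one; a single level serves throughout, B3LYP-D3(BJ)/def2-SVP in the gas phase, for geometries and harmonic frequencies too; both reaction energies are taken between the separate, relaxed molecules of the two sides, the reactant side's energy being taken off the product side's; 298.15 K, every species an ideal gas at 1 atm. The electronic reaction energy of this step, -33.1 kcal/mol, becomes -15.9 kcal/mol in free energy: the correction amounts to +17.2 kcal/mol. By itself the entropy term is +14.1 kcal/mol: of two molecules' translation and rotation only one molecule's is left in the product; beside the entropy term stands +3.1 kcal/mol of zero-point energy and thermal enthalpy. Over 22,021 computed steps of every class in which two molecules become one (up to 28 non-hydrogen atoms), the corrections centre on a median of +18.1 kcal/mol, with four in five between +16.1 kcal/mol and +19.7 kcal/mol; without a class to go by, the estimate is the electronic reaction energy plus 18.1 kcal/mol, give or take 2.0 kcal/mol. That margin comes from the classes counted, most of them cycloadditions, and does not hold for every class: many steps that join two molecules add only about 15 kcal/mol. The 134 steps counted for this class have their median correction at +17.4 kcal/mol, and four in five of the corrections lie between +16.9 kcal/mol and +18.1 kcal/mol; the step told here stands inside that range. With the class known, add 17.4 kcal/mol to a further step's electronic reaction energy to get the one in free energy, with a margin of 0.7 kcal/mol (how far that range reaches from its median); what the margin covers is the correction's spread, not the error of a reaction energy. The coarser rule, worked on this step, gives -15.0 kcal/mol where the calculation has -15.9 kcal/mol: 0.9 kcal/mol apart, inside the coarser rule's margin of 2.0 kcal/mol. Worked with the class's median, -33.1 kcal/mol plus 17.4 kcal/mol comes to -15.7 kcal/mol, 0.2 kcal/mol from the computed -15.9 kcal/mol, inside the class's margin of 0.7 kcal/mol; of the two the class's rule lands nearer.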